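Two bonds have to change in `[n:6]1cc2cccc(OCc3c4nonc4ccc3)c2cc1.C=C[CH2:1][Br:9]>>c1(COc2c3cc[n+:6](cc3ccc2)[CH2:1]C=C)c2nonc2ccc1.[Br-:9]`: N6-C1 forms and C1-Br9 breaks. In the reactants N6 is an uncharged ring nitrogen of the substrate and C1 is the methylene carbon of the allyl bromide, bonded to Br9. In the products N6 bears the allyl group and a formal positive charge, and Br9 is a bromide anion. In kind, the step is a substitution of halide by the ring nitrogen of a pyridine-type heteroarene.

A sceptic asks what "the barrier" of this step refers to. One saddle point can carry several numbers. Which kind of energy is meant? From which zero is the count made? How far apart do the answers lie? Before any number, the convention has to be stated: numbers mean gas-phase electronic energy, counted from the isolated molecules, except where stated. The source of coordinates and energies is a neural network potential, OrbMol v2.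

On that convention this step has a 25.1 kcal/mol barrier, in electronic energy, above the isolated molecules. What becomes of this figure once vibrations and the standard state enter? The soft vibrations need care: the treatment of low modes after Grimme gives each vibration an entropy between that of a harmonic oscillator and that of a free rotor, closer to the rotor the softer the vibration, while zero-point energy and enthalpy stay harmonic. The barrier from the isolated molecules rises by 13.5 kcal/mol when free energy (298 K, 1 atm, low modes after Grimme) replaces electronic energy. The step then has a 38.6 kcal/mol barrier, in free energy, above the separated molecules. The path started from a single initial conformer.

The zero remains to be examined. Two molecules offer two candidates: the partners apart, and the two partners held together in one minimum. Does the choice matter? From the complex of the two partners the electronic barrier is 3.4 kcal/mol higher than from the separate molecules. The same saddle point, on the second zero, has a 28.5 kcal/mol barrier, in electronic energy, above the two partners' complex. What remains is the free energy on that zero, and the calculation answers with a 30.3 kcal/mol barrier, in free energy, above the two partners' complex. The potential imitates ωB97M-V/def2-TZVPD.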